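Start at the reactant end, with two separate molecules and no new bond between them. One is the azide `C=C[N:6]=[N+:8]=[N-:7]`, the other the alkene `C[C:1](C1CC1)=[CH2:4]`. I read a scheme the way I read a planned step: which atoms get joined to which. The whole change as drawn is `C=C[N:6]=[N+:8]=[N-:7].C[C:1](C1CC1)=[CH2:4]>>C=C[N:6]1[N:8]=[N:7][CH2:4][C@:1]1(C)C1CC1`. The step drawn here, read from left to right, is a 1,3-dipolar cycloaddition of an azide to an alkene.

Take the azide along its chain. N6 carries the vinyl group, N8 in the middle bears the formal plus charge, and N7 at the outer end bears the formal minus charge. On the alkene, C4 is the methylene end, while C1 holds a methyl group and a cyclopropyl ring. Both the vinyl group and the cyclopropyl ring are drawn unchanged on the two sides of the arrow.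

Two bonds form: N6-C1 and N7-C4. The labels settle the pairing, with C1 going to N6 and C4 going to N7. A five-membered ring closes, built from N6, N8, N7, C4 and C1. C1-C4 drops to a single bond, and so does N6-N8. In the drawn product, N8 and N7 share a double bond, and C1 carries four different groups: N6, C4, the methyl group and the cyclopropyl ring.

I want three things from the calculation: where the top of the climb lies, how high it is, and how far the bonds have come there. Before any number, the terms. The level is B3LYP-D3(BJ)/def2-SVP in the gas phase, the energies are given in electronic energy and a barrier is counted from the complex of the two partners, unless something else is named. By bond order is meant the Wiberg bond order in the IAO basis, by charge the IAO charge.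

Where on the path does the transition state lie? 40% of the stretch of the path in which the bonds change lies before the transition state. The atoms to look at there are N6, C1, N7 and C4: 40% of the way along the stretch of the path in which the bonds change, the electronic energy at B3LYP-D3(BJ)/def2-SVP in the gas phase lies 18.1 kcal/mol above the complex of the two partners; N6-C1 measures 2.24 Å (bond order 0.26), N7-C4 measures 2.10 Å (0.39).

How high is the climb for anyone planning this step? The calculation gives a barrier of 18.1 kcal/mol at B3LYP-D3(BJ)/def2-SVP in the gas phase, in electronic energy, above the complex of the two partners. The figure to hold right beside it is a barrier of 23.8 kcal/mol at ωB97M-V/def2-TZVP//B3LYP-D3(BJ)/def2-SVP in the gas phase, in electronic energy, above the complex of the two partners.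

How far have the bond changes come at that transition state? Judged by how far the bond changes have come at the transition state, 33% on average (under 40% early, over 60% late), the transition state is early; the per cent of the stretch says where it lies on the way, which is another measure. The path runs in one stage.

Next come N6-C1 and N7-C4 once more: 97% of the way along the stretch of the path in which the bonds change, the electronic energy at B3LYP-D3(BJ)/def2-SVP in the gas phase lies 11.9 kcal/mol below the complex of the two partners; N6-C1 measures 1.67 Å (bond order 0.83), N7-C4 measures 1.50 Å (0.98). At 97% of that stretch the path is not yet at its end: the energy there lies 10.0 kcal/mol above the minimum at the product end of the path. The step as a whole carries a -21.9 kcal/mol reaction energy at B3LYP-D3(BJ)/def2-SVP in the gas phase, in electronic energy, between the minima at the two ends of the path.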